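How high is the barrier for this step? I turn to the drawing for a start. Here is the complex, a cobalt hydride holding an allyl sulfide side-on: `[CoH:5]<-1(<-[C-:2]#[O+])(<-[P:3](c2ccccc2)(c2ccccc2)c2ccccc2)(<-[CH:6](CSC2=N[C@H]3O[C@@H]([C@@H](O)[C@@H]([C@H]3O2)O)CO)=[CH2:4]1)<-[C-]#[O+]>>[Co:5](<-[C-:2]#[O+])(<-[P:3](c1ccccc1)(c1ccccc1)c1ccccc1)(<-[C-]#[O+])[C@@H:6](CSC1O[C@H]2[C@@H](N=1)O[C@H](CO)[C@@H](O)[C@@H]2O)[CH3:4]`. What happens here is a hydride shift from cobalt to the end carbon of a bound alkene. C4-H5 forms, and Co5-H5 and Co5-C4 pass into an agostic contact. Both energies and geometries stem from the neural network potential OrbMol v2; OrbMol v2 approximates ωB97M-V/def2-TZVPD, and a small network taught at this level on like steps corrected geometries and energies alike. I begin at the metal. In the starting complex Co5 bears triphenylphosphine and two carbon monoxide ligands. Cobalt also holds H5 and the alkene C6-C4 of the allyl group. The alkene starts lined up with the bond from Co5 to H5. At the start P3 stands opposite H5 on Co5, and at the end it still stands opposite H5. All three points were treated as singlets. C6 carries the chain to the sulfur, and C4 is the bare end of the alkene. The sulfur sits on an oxazoline, and that oxazoline is fused to a sugar ring with hydroxyl groups. Sulfur has no bond to cobalt in either drawing. In the end drawing C6 holds cobalt by a single bond and C4 is a methyl group.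

The forecaster saw the drawing, the kind of step, the method and a note on the starting form, and no number. The forecaster read the start as a crowded cobalt hydride with a full electron count, and it reasoned that the strongly donating phosphine opposite H5 would weaken and polarise the bond to cobalt, giving H5 more hydridic character. It judged that the carbon monoxide ligands, by withdrawing electron density, would keep the metal receptive to the developing alkyl, and it expected an easy migration with a modest barrier. It reasoned that a secondary alkyl beside the large phosphine would add some steric strain, and that the product would lose the full alkene hold on the metal and gain an open site. The forecaster expected the new carbon-hydrogen bond, together with an agostic contact from the new methyl group or a contact from the nearby sulfur at the vacancy, to outweigh those costs only slightly, leaving the step mildly downhill. For the saddle point it pictured a cobalt hydride insertion with H5 still mainly on the metal, the bond to cobalt stretched only modestly beyond a normal hydride length and the bond to C4 far from finished.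

Now the calculation. One arrangement of the ligands was computed. The scale is gas-phase electronic energy, from the starting minimum. H5 needs a climb of 1.8 kcal/mol to the saddle point. The barrier belongs to a single initial conformer. For the barrier the guess was 9.0 kcal/mol, 7.2 kcal/mol too high. I set that beside the way the whole step ends. Counted from the start, the final form is 1.5 kcal/mol lower. The guess for end minus start, -4.0 kcal/mol, turned out 2.5 kcal/mol too low. I note the cautions. In one direction, forward or back, the barrier lies near the method's error. Zero-point energy is not part of the electronic energies, while a hydrogen moves in this step.

Then I follow H5 through the lengths, starting at the metal. Co5-H5 runs from 1.47 Å through 1.49 Å in the transition structure to 1.62 Å. The guess of 1.54 Å for Co5-H5 at the saddle point lay 0.05 Å too long. Next I take the carbon that receives it. C4-H5 runs from 1.63 Å at the saddle point to 1.23 Å in the product form. On C4-H5 at the transition state the forecaster named 1.68 Å, which is 0.05 Å too long. The old alkene carbons come after that. At the transition state Co5-C4 stands at 2.13 Å; it is 2.20 Å in the reactant form and 2.14 Å in the product form. C6-C4 reads 1.40 Å in the transition structure, against 1.36 Å in the reactant form and 1.46 Å in the product form. At the saddle point Co5-C6 is 2.08 Å, in the product form 1.98 Å. Last I check the ligands that stay on cobalt through the step. Co5-C2 moves from 1.77 Å in the reactant form to 1.79 Å at the saddle and to 1.82 Å in the product form. Co5-P3 moves from 2.21 Å through 2.19 Å at the saddle point to 2.16 Å. Now I return to the end of the step. At the end H5 and C4 are held by Co5 in an agostic contact, which the drawing does not show. I finish with the rest of the molecule. No other reactive group of the molecule was tested. The drawing fixed which carbon ends on cobalt, and the calculation did not choose it.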